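A: The forecaster thought of a one-centre loss of dihydrogen as soon as it saw `C/N=C1/C[O:3][CH2:8][O:9]1`. Both hydrogens sit on C8, and C8 lies between O3 and O9 in a ring of five atoms.

B: Then spell out the bonds as drawn.

A: C8-H8a breaks. C8-H8b breaks. H8a-H8b forms. The products are `C/N=C1/C[O+:3]=[C-:8][O:9]1` and `[H][H]`. The reacting atoms C8, H8a and H8b make a ring of three atoms at the saddle point.

B: What did the forecaster make of the divalent carbon that is left?

A: The forecaster pictured a singlet carbene whose empty orbital would be filled by the lone pairs of the two neighbouring oxygens. It reasoned that this donation should bring the cost below that of an unstabilised alkane. The forecaster judged that the climb would still be very high.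

B: And the imine on the other side of the ring?

A: The forecaster reasoned that it could not conjugate with the carbene centre and would act as a spectator, but the premise is mistaken, since the imine is linked to that centre through a lone pair of O9.

B: How did it see the triangle?

A: The forecaster expected a tight triangle with the two bonds from carbon to hydrogen stretched unequally. It reasoned that a symmetric loss would be orbitally disfavoured. One hydrogen should be largely handed over to its partner, and the other was expected to be only partly detached. The forecaster guessed the greater stretch for C8-H8a and the lesser for C8-H8b.

B: Where on the path did it put the saddle point?

A: The forecaster reasoned that two strong bonds would be traded for one bond and a carbene, so the transition state should sit late.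

B: Now the calculation. Geometry before anything else.

A: The starting structure has C8-H8a measuring 1.10 Å at the reactant end of the path and C8-H8b measuring 1.11 Å. The saddle point shows lengths of 1.11 Å for H8a-H8b and 1.17 Å for C8-H8a and 1.79 Å for C8-H8b at the transition state. On the two bonds from carbon, C8-H8a at the transition state, 1.17 Å, is shorter than C8-H8b, 1.79 Å.

B: What does the hydrogen pair end at?

A: The calculation gives H8a-H8b measuring 0.76 Å at the product end of the path.

B: Distances are one thing. What of the bonding itself?

A: A convention is needed here: by bond order is meant the Wiberg bond order in the IAO basis, by charge the IAO charge, at B3LYP-D3(BJ)/def2-SVP. The calculation gives an H8a-H8b bond order of 0.23 at the transition state, and the bond order of C8-H8a at the transition state, 0.69, is larger than that of C8-H8b, 0.57.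

B: How far along is the change overall?

A: By the calculation, the three forming and breaking bonds have made 30% of their change in bond order on average at the transition state. It also gives a synchronicity of 0.85 at the transition state, and the path has a single stage.

B: Do the oxygens take part?

A: The calculation gives an O3-C8 bond order of 1.16 at the transition state and a C8-O9 bond order of 1.08.

B: Is the departing pair polarised?

A: The calculation finds H8a with a charge of 0.19 e and H8b with a charge of -0.15 e.

B: What moves in the reactive mode?

A: The calculation gives a single imaginary frequency of 1302i cm-1, and of the stretching of the three forming and breaking bonds in the imaginary mode, H8a-H8b makes up 69%.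

B: Then the energies. Under which convention?

A: For these, the level is ωB97M-V/def2-TZVP//B3LYP-D3(BJ)/def2-SVP in the gas phase and the energies are given in electronic energy, unless something else is named; a barrier is counted from the minimum at the reactant end of the path. The calculation gives an 87.3 kcal/mol barrier in electronic energy above the minimum at the reactant end of the path at ωB97M-V/def2-TZVP//B3LYP-D3(BJ)/def2-SVP in the gas phase.

B: And the far end of the path?

A: There the calculation gives a reaction energy of 52.2 kcal/mol in electronic energy between the minima at the two ends of the path at ωB97M-V/def2-TZVP//B3LYP-D3(BJ)/def2-SVP in the gas phase.

B: Take the guesses one at a time. The height?

A: On the height, the blind forecast of 78.0 kcal/mol for the barrier in electronic energy above the minimum at the reactant end of the path at ωB97M-V/def2-TZVP//B3LYP-D3(BJ)/def2-SVP in the gas phase came out 9.3 kcal/mol too low.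

B: The place of the saddle point?

A: On that, the blind forecast that the transition state would be late does not hold: the transition state is early.

B: The hydrogen H8a?

A: On its distance to carbon, the blind forecast of 1.52 Å for C8-H8a at the transition state came out 0.35 Å too long.

B: And H8b?

A: On the other distance, the forecast of 1.32 Å for C8-H8b came out 0.47 Å too short.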